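What can be read off the drawing before any number is trusted? The methoxycarbonyl member runs as `COC(=O)[CH:3]=[N+:5]=[N-:4].C[C:1]#[C:6]c1ccco1>>COC(=O)[C@H:3]1[N:5]=[N:4][C:1](C)=[C:6]1c1ccco1`. The alkyne `C[C:1]#[C:6]c1ccco1` carries a methyl group on C1 and a furan ring on C6. The diazo compound `COC(=O)[CH:3]=[N+:5]=[N-:4]` has its methoxycarbonyl group on C3. The ethyl member starts from `CC[CH:3]=[N+:5]=[N-:4]` and meets the identical alkyne. The one change therefore sits on C3, an atom of the new bond C3-C6. Two bonds form, C3-C6 and N4-C1, and a ring of five atoms closes.

What should a group on C3 do to the barrier? The forecaster reasoned that the methyl group and the furan ring would push density into the triple bond. It expected the ethyl compound to stay a nucleophilic dipole, and it judged that pairing poorly matched. The forecaster argued that the ester would pull density out of C3 and lower both frontier orbitals of the dipole. It expected a better matched pairing with the alkyne. The forecaster concluded that the methoxycarbonyl member would have the lower barrier by a clear gap.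

Unless something else is named, an energy here is an electronic energy at ωB97M-V/def2-TZVP on geometries from B3LYP-D3(BJ)/def2-SVP in the gas phase and a barrier is counted from the separated molecules. The blind forecast that the methoxycarbonyl member would have the lower barrier does not hold: the barrier in electronic energy above the separated molecules at ωB97M-V/def2-TZVP//B3LYP-D3(BJ)/def2-SVP in the gas phase for the ethyl member, 12.6 kcal/mol, is lower than that for the methoxycarbonyl member, 19.8 kcal/mol. As to the size of the gap, the blind forecast of 4.0 kcal/mol for the gap by which the methoxycarbonyl member would lie below the other, both barriers taken in electronic energy above the separated molecules at ωB97M-V/def2-TZVP//B3LYP-D3(BJ)/def2-SVP in the gas phase, came out 11.2 kcal/mol too large. In the calculation, the barrier in electronic energy above the separated molecules at ωB97M-V/def2-TZVP//B3LYP-D3(BJ)/def2-SVP in the gas phase of the methoxycarbonyl member lies 7.2 kcal/mol above that of the ethyl member.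

Where should a sceptic look for that difference? The transition states come next, and a definition is needed for them: by bond order is meant the Wiberg bond order in the IAO basis, at B3LYP-D3(BJ)/def2-SVP. C3-C6 touches the carbon that carries the varied group, and N4-C1 closes at the other end of the dipole. Has either bond come a different distance in the two members? The two members are about the same in the mean share of their change in bond order that the two forming bonds have made, the share of its change in bond order that C3-C6 has made and the share of its change in bond order that N4-C1 has made, all at the transition state. And where on the path do the two saddle points stand? The transition state is early in both members. How evenly do the two forming bonds change? The synchronicity at the transition state of the methoxycarbonyl member, 0.96, is larger than that at the transition state of the ethyl member, 0.89.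

Where does the step end in each member? The reaction energy in electronic energy between the separate, relaxed molecules of the two sides at ωB97M-V/def2-TZVP//B3LYP-D3(BJ)/def2-SVP in the gas phase for the methoxycarbonyl member, -50.2 kcal/mol, is higher than that for the ethyl member, -61.6 kcal/mol. One check remains: what do the barriers come to with the energies taken from the other method of the calculation? The barrier in electronic energy above the separated molecules at B3LYP-D3(BJ)/def2-SVP in the gas phase for the ethyl member, 9.2 kcal/mol, is lower than that for the methoxycarbonyl member, 15.6 kcal/mol.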